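Let us put both partners on the board and read what is drawn. One is a bare bromide ion, `[Br-:1]`, carrying the negative charge. The other is bromocyclohexane, `C1CC[CH:3]([Br:7])CC1`: a six-membered ring of saturated carbons with a single bromine on it. The carbon that bears the bromine is C3. It has two ring methylene neighbours, one hydrogen, and Br7. So we are looking at a secondary carbon, and the ion that arrives is the same element as the one that goes.

The products are `C1CC[CH:3]([Br:1])CC1` and `[Br-:7]`. We get the same molecule and the same ion again, only with the two bromines exchanged. Two bonds change and nothing else in the drawing does: Br1-C3 forms, and C3-Br7 breaks. The negative charge goes from Br1 to Br7.

What do we want to know, then? How high is the barrier? Where on the path does the transition state lie? And do the two bonds at C3 change together, or one after the other? The drawing is the same on both sides of the arrow, but that leaves these questions open, so we walk along the path and look.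

We need two conventions on the board. For the bonds, the bond orders are of Wiberg's kind, in the IAO basis. For the energies, what follows is electronic energy at B3LYP-D3(BJ)/ma-def2-SVP (with p functions on hydrogen) in a conductor-like polarizable continuum model of acetonitrile wherever nothing else is named, with each barrier counted from the complex of the two partners; the geometries were optimised in that medium too.

We start near the reactant end and keep our eyes on C3 and its two bromines: how long is each contact, and what bond order goes with it? In the calculation, 24% into the stretch of the path in which the bonds change, the electronic energy at B3LYP-D3(BJ)/ma-def2-SVP (with p functions on hydrogen) in a conductor-like polarizable continuum model of acetonitrile stands at 13.4 kcal/mol above the complex of the two partners; Br1-C3 is 3.10 Å long (bond order 0.07), C3-Br7 is 2.57 Å long (0.54).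

Now the top of the path. Where is it? As computed, the transition state comes at 51% of the stretch of the path in which the bonds change. The same two distances are worth writing down close to that place, where 50% into the stretch of the path in which the bonds change, the electronic energy at B3LYP-D3(BJ)/ma-def2-SVP (with p functions on hydrogen) in a conductor-like polarizable continuum model of acetonitrile stands at 18.7 kcal/mol above the complex of the two partners; Br1-C3 is 2.78 Å long (bond order 0.30), C3-Br7 is 2.93 Å long (0.23).

That brings us to the height of the climb. The path's own level yields a barrier of 18.7 kcal/mol in electronic energy above the complex of the two partners at B3LYP-D3(BJ)/ma-def2-SVP (with p functions on hydrogen) in a conductor-like polarizable continuum model of acetonitrile. A second functional on the same geometries comes out with a barrier of 23.7 kcal/mol in electronic energy above the complex of the two partners at ωB97M-V/def2-TZVP//B3LYP-D3(BJ)/ma-def2-SVP (with p functions on hydrogen) in a conductor-like polarizable continuum model of acetonitrile.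

Next, the question of sequence. We can ask of each bond where its change reaches the midpoint. For the bond to the leaving bromine, C3-Br7 is half changed at 32% of the stretch of the path in which the bonds change. For the bond to the incoming bromine, Br1-C3 is half changed at 62% of that stretch. As for the sequence itself, along the path C3-Br7 changes before Br1-C3.

What remains is the product end. There we look at C3 once again, now asking what its contact with Br7 has become and what Br1 holds. At that end of the stretch, 99% into the stretch of the path in which the bonds change, the electronic energy at B3LYP-D3(BJ)/ma-def2-SVP (with p functions on hydrogen) in a conductor-like polarizable continuum model of acetonitrile stands at 6.8 kcal/mol above the complex of the two partners; Br1-C3 is 2.19 Å long (bond order 0.82), C3-Br7 is 3.46 Å long (0.03).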